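`[H]/N=[CH:9]/[C:3](=C)/[N:6]=[N:2]/N`

When C9-N2 forms and C3-C9 breaks in `[H]/N=[CH:9]/[C:3](=C)/[N:6]=[N:2]/N>>[H]/N=[CH:9]/[N:2](N)[N:6]=[C:3]=C`, what happens at the reacting atoms? The bonds that change in this step: a carbon-nitrogen bond forms, a carbon-carbon bond breaks, a carbon-nitrogen single bond becomes a double bond and a nitrogen-nitrogen double bond becomes a single bond; the members of its class, steps that start from one molecule, drawn from a public data set and recomputed here, share this pattern. The class takes in which changing bonds share an atom and leaves out all else in a structure; in size the members go up to 10 non-hydrogen atoms.

The reactant is an open chain branched at C3. Three neighbours surround C3 as drawn: a terminal methylene carbon joined by a double bond, the carbon C9, and the nitrogen N6. C9 bears one hydrogen and is doubly bonded to an imine nitrogen, which bears a hydrogen of its own. N6 is doubly bonded to N2, and N2 carries an amino group, giving an unbranched row of three nitrogen atoms. C3 and N2 are both bonded to N6 and have no bond to each other. The reacting atoms are C3, N6, N2 and C9, and at the saddle point they form a ring of four atoms. C9 is bonded to C3 in the reactant and to N2 in the product. In the same step C3-N6 rises to a double bond and N6-N2 drops to a single bond. New in the product is a run of two adjacent double bonds at C3, one to N6 and one to the methylene carbon, and C3 now bears nothing else. N2 now bears C9, N6 and the amino group, all by single bonds.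

B3LYP-D3(BJ)/def2-SVP for energies, geometries and harmonic frequencies alike, an ideal gas at 298.15 K and 1 atm; in this class one molecule passes through the saddle point, and barriers count from the minimum at the reactant end of the path. Three terms lead from the electronic barrier to the free energy of activation: zero-point energy, thermal enthalpy, and minus the temperature times the entropy, each as a change. For this step the calculation gives 67.7 kcal/mol in electronic energy and 66.5 kcal/mol in free energy: its correction is -1.2 kcal/mol. Among 31 steps of this class the correction runs from -2.7 kcal/mol to -0.6 kcal/mol in four cases of five, with -1.6 kcal/mol as its median; the step told here lies inside that range. To estimate a further step of this class, take 1.6 kcal/mol off its electronic barrier and expect to be within 1.1 kcal/mol, as for at least four in five counted steps. On this step the rule predicts 66.1 kcal/mol, the calculation finds 66.5 kcal/mol, 0.4 kcal/mol away, inside the margin.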